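The forecaster's first thought on seeing the structures was a question: what should these three partners do to one another? The reaction as drawn is `COc1nc(C)c(Nc2nc(Cl)cn([C@H](C[OH:4])C3CC3)c2=O)cc1C.CN(C)c1cc[n+:1]([C:8](C)=O)cc1.CC(C)C(=O)[O-:2]>>COc1nc(C)c(Nc2nc(Cl)cn([C@H](C[O:4][C:8](C)=O)C3CC3)c2=O)cc1C.CC(C)C(=O)[OH:2].CN(C)c1cc[n:1]cc1`. In kind, the step is an acyl transfer from an acyl pyridinium ion to an alcohol, with a carboxylate taking the proton.

What can be read off the drawing? The acetyl group sits on the ring nitrogen N1, which bears the positive charge. The substrate carries its hydroxyl group, O4 and H4, on a methylene beside the carbon that bears the cyclopropyl ring. The isobutyrate bears its negative charge on O2. O4-C8 and H4-O2 form; C8-N1 and O4-H4 break.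

The forecaster had the structures, the changing bonds, the method and the questions, but no number.

How high should the barrier be? The forecaster reasoned that the main cost should lie in bringing the alcohol up to C8 and pyramidalising that carbon, with the ion pair kept charge-separated. The forecaster judged the acylpyridinium very electrophilic and the aminopyridine a good neutral leaving group. The forecaster reasoned that the strong electrostatic binding of the ion pair should keep the barrier from vanishing.

What should the saddle point look like? The forecaster reasoned that in the gas phase an alkoxide-like oxygen would be a far stronger base than a carboxylate. It concluded that H4 should shift to O2 only as O4 bonds to C8. It reasoned that positive charge developing on O4 should make the hydroxyl strongly acidic. It expected H4 to lie close to O2 in the transition state. The forecaster pictured O4-C8 as substantially formed but longer than a tetrahedral single bond.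

Now the calculation. A neural network potential named OrbMol v2 gave both geometries and energies. The potential approximates ωB97M-V with def2-TZVPD. A small network taught on like steps at the potential's target DFT level adjusted the electronic energies and left the geometries unchanged. The scale is gas-phase electronic energy, from the reactant-side minimum; at the start of the path the molecules form one complex.

How high does the barrier lie? The calculation arrives at a barrier that comes to 5.4 kcal/mol. The blind guess of 12.0 kcal/mol for the barrier came out 6.6 kcal/mol too high. Across the whole step stands a reaction energy that comes to -17.3 kcal/mol from the first minimum to the last, where the products stay together as one complex. The start is one located arrangement of the partners, in one conformer, which need not be the lowest.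

What of the bond that breaks at C8? Bond orders are of Wiberg's kind, from GFN2-xTB. The acetyl group in the reactant shows C8-N1 of length 1.47 Å at the reactant end. The computed saddle point has C8-N1 at 1.51 Å at the transition state, along with a C8-N1 bond order of 0.85.

The next question is the new bond at C8. The ester product shows O4-C8 measuring 1.37 Å at the path's product end. The saddle point has O4-C8 of length 2.06 Å. The guess of 1.68 Å for O4-C8 came out 0.38 Å too short. The same structure carries an O4-C8 bond order of 0.25.

That leaves the proton. The reactant has O4-H4 of length 1.00 Å in the path's first minimum, and the saddle point has O4-H4 measuring 1.21 Å at the saddle point. The bond orders there are an O4-H4 bond order of 0.39 and an H4-O2 bond order of 0.45. The acid product shows an H4-O2 separation of 0.98 Å in the path's last minimum. On the side of O2, the saddle point has H4-O2 at 1.20 Å at the transition state. The forecast of 1.12 Å for H4-O2 came out 0.08 Å too short. Zero-point energy is not part of the electronic energies, and a hydrogen moves in this step. The path ends with the pyridine off the carbon, and a shallow adduct in between cannot be ruled out at the reference level.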